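Student: Which bonds change in the step `CN(N)[NH:9]/[CH:7]=[C:8](\C)C#N>>CN(N)[N@@H+:9]1[CH-:7][C@:8]1(C)C#N`?

Tutor: Start with what the drawing puts on the reacting atoms: N9 carries one hydrogen and a further nitrogen, C7 carries one hydrogen, and C8 carries a methyl group and a cyano group. What changes in this step is this: a carbon-nitrogen bond forms and a carbon-carbon double bond becomes a single bond; the class of this step holds steps that start from one molecule, taken from a public data set and computed anew, that share one pattern of such changes with it. Of a structure only the changing bonds, and which of them have an atom in common, decide on membership; 10 non-hydrogen atoms is the largest member's size.

The reactant is a single open-chain molecule. The further nitrogen on N9 holds a methyl group and an amino group. C7 and C8 are the two ends of the carbon-carbon double bond, with N9 bonded to C7. N9 and C8 are unbonded as drawn, with C7 between them. In this step the new bond N9-C8 forms, and C8-C7 drops to a single bond. The product holds a three-membered ring of N9, C7 and C8. In that ring N9 bears a positive formal charge beside its hydrogen, and C7 bears a negative formal charge beside its hydrogen. C8 has four single bonds, to N9, C7, the methyl group and the cyano group. N9 and C8 are both drawn as stereocentres, each with a set configuration.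

B3LYP-D3(BJ)/def2-SVP, gas phase, for energies, geometries and harmonic frequencies alike; in this class one molecule passes through the saddle point, and both barriers count from the minimum at the reactant end of the path. To the electronic barrier is added the change in zero-point energy, the energy that a molecule's vibrations keep even at absolute zero. This step's barrier goes from 85.2 kcal/mol in electronic energy to 82.7 kcal/mol with zero-point energy: by -2.5 kcal/mol. The class is counted over 77 steps: their median correction is -2.0 kcal/mol, and four in five of them fall between -2.7 kcal/mol and -1.3 kcal/mol; the step told here lies inside that range. With 2.0 kcal/mol taken off, the electronic barrier met the barrier with zero-point energy within 0.7 kcal/mol in at least four of five counted steps; the same serves for a further step of the class. The rule's answer for this step is 83.2 kcal/mol, the calculated barrier 82.7 kcal/mol; they part by 0.5 kcal/mol: inside the margin.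

How often such an estimate holds was counted on some computed cases of the class; for further cases it may hold less often.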